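Let us begin with the drawing on the board: `Fc1ccccc1[N:7]1[C:5](c2ccccc2)=[CH:1][C:3](=[O:2])[C:6]1=[O:4]>>Fc1ccccc1/[N:7]=[C:5](\c1ccccc1)[CH:1]=[C:3]=[O:2].[C-:6]#[O+:4]`. N7 carries a phenyl ring with a fluorine at its ortho position, and next to it C5 carries a plain phenyl group. C5 is double-bonded to C1, which bears one hydrogen. C3 and C6 are carbonyl carbons joined to each other, with O2 on C3 and O4 on C6, and C6 closes back onto N7. The ring of the reactant as drawn has five atoms.

As drawn, from left to right, this step is a loss of carbon monoxide from a pyrrole-2,3-dione to an imidoylketene.

Reading across the arrow, we see N7-C6 and C6-C3 break, and C6 leaves with O4 as carbon monoxide. N7-C5 rises to a double bond, C1-C5 drops to a single bond, and C3-C1 rises to a double bond, which makes C3 the central carbon of the ketene.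

What should this cost? The forecaster reasoned that both bonds to C6 would have to lengthen before the carbon monoxide triple bond could pay anything back. It expected a barrier from that stretching. The forecaster also expected the imidoylketene and carbon monoxide to lie above the ring in electronic energy. It reasoned that the ketene cumulene would be costly.

Now we need a convention for our numbers. Barriers are counted from the minimum at the reactant end of the path; unless something else is named they are given in electronic energy, in the gas phase, at ωB97M-V/def2-TZVP//B3LYP-D3(BJ)/def2-SVP. On that footing the saddle point stands at a 39.7 kcal/mol barrier in electronic energy above the minimum at the reactant end of the path at ωB97M-V/def2-TZVP//B3LYP-D3(BJ)/def2-SVP in the gas phase. On the height of this climb, the blind forecast of 37.0 kcal/mol for the barrier in electronic energy above the minimum at the reactant end of the path at ωB97M-V/def2-TZVP//B3LYP-D3(BJ)/def2-SVP in the gas phase was 2.7 kcal/mol too low.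

Let us now walk through the kinds of energy for this same saddle point. First on the board comes a 36.4 kcal/mol barrier in electronic energy with zero-point energy above the minimum at the reactant end of the path at ωB97M-V/def2-TZVP//B3LYP-D3(BJ)/def2-SVP in the gas phase. Next we write a 37.2 kcal/mol barrier in enthalpy above the minimum at the reactant end of the path at ωB97M-V/def2-TZVP//B3LYP-D3(BJ)/def2-SVP in the gas phase.

The free energy of activation is the gap in free energy between the saddle point and the starting minimum, the quantity that enters a rate expression. We write down a 35.0 kcal/mol barrier in free energy (harmonic, 1 atm) above the minimum at the reactant end of the path at ωB97M-V/def2-TZVP//B3LYP-D3(BJ)/def2-SVP in the gas phase. Giving the low modes their own treatment, we reach a 35.5 kcal/mol barrier in free energy (low modes after Grimme, 1 atm) above the minimum at the reactant end of the path at ωB97M-V/def2-TZVP//B3LYP-D3(BJ)/def2-SVP in the gas phase. Changing the standard state as well, we have a 35.5 kcal/mol barrier in free energy (low modes after Grimme, 1 M) above the minimum at the reactant end of the path at ωB97M-V/def2-TZVP//B3LYP-D3(BJ)/def2-SVP in the gas phase.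

Now we hold the structures still and change the method. Keeping the structures of the saddle point and of the minima on both sides as B3LYP-D3(BJ)/def2-SVP gave them, the barrier in electronic energy above the minimum at the reactant end of the path in the gas phase is 40.6 kcal/mol at B3LYP-D3(BJ)/def2-SVP, 36.1 kcal/mol at B3LYP-D3(BJ)/def2-TZVP, 41.4 kcal/mol at M06-2X/6-31G(d), 47.2 kcal/mol at ωB97X-D/def2-SVP and 39.7 kcal/mol at ωB97M-V/def2-TZVP.

The continuum media come at the end of this board. Going from the gas phase to the SMD (solvation model based on density) continuum model of toluene at B3LYP-D3(BJ)/def2-SVP, in electronic energy, raises the barrier, counted from the minimum at the reactant end of the path, by 4.1 kcal/mol. For the other solvent, going from the gas phase to the SMD (solvation model based on density) continuum model of acetonitrile at B3LYP-D3(BJ)/def2-SVP, in electronic energy, raises the barrier, counted from the minimum at the reactant end of the path, by 6.2 kcal/mol.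

Where does the step lead? It carries a reaction energy of 24.0 kcal/mol in electronic energy between the minima at the two ends of the path at ωB97M-V/def2-TZVP//B3LYP-D3(BJ)/def2-SVP in the gas phase. The blind forecast of 10.0 kcal/mol for the reaction energy in electronic energy between the minima at the two ends of the path at ωB97M-V/def2-TZVP//B3LYP-D3(BJ)/def2-SVP in the gas phase was 14.0 kcal/mol too low.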